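Look at the step as drawn: `[c:7]1(c(c(ccc1NC(NC1CCOCC1)=O)Cl)S(C(C)C)(=O)=O)[O-:2].[CH3:6][Cl:8]>>O=C(Nc1[c:7](c(S(C(C)C)(=O)=O)c(cc1)Cl)[O:2][CH3:6])NC1CCOCC1.[Cl-:8]`. O2 sits on the ring carbon C7 and carries the formal negative charge. Beside C7 stand two ring carbons: one bears the isopropyl sulfonyl group, the other the nitrogen of the urea chain. The urea's other nitrogen bears a six-membered ring with one oxygen in it. On the other partner, C6 is a methyl carbon bonded to Cl8. What changes between the two sides? The new bond O2-C6 forms and C6-Cl8 breaks. In kind, the step is a halide displacement at carbon by an aryloxide.

That leaves you two questions. How high is the saddle point? And when somebody quotes "the barrier", which number is meant? One saddle point can carry several numbers, all of them correct.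

For our first number, counting starts at the isolated molecules, with gas-phase electronic energy, unless noted. A neural network potential named OrbMol v2 yielded the geometries and energies. On that count, the saddle point carries a barrier of 11.7 kcal/mol in electronic energy above the separated molecules. The barrier rests on one initial conformer.

What happens when you change the kind of energy? You need one term for this. The treatment of low modes after Grimme gives each vibration an entropy between that of a harmonic oscillator and that of a free rotor, closer to the rotor the softer the vibration, while zero-point energy and enthalpy stay harmonic. With that treatment in place, free energy (1 atm, 298 K, Grimme's treatment of low modes) in place of electronic energy lifts the barrier measured from the separate molecules by 13.6 kcal/mol. The number you quote for this saddle point is then a barrier of 25.3 kcal/mol in free energy above the separate molecules.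

Now, from where do you count? Two partners offer you two choices: apart, or gathered into one unit. Return to the first kind of energy and you find a barrier of 22.7 kcal/mol in electronic energy above the complex of both partners. Put as a gap, the electronic barrier is 11.0 kcal/mol higher from the complex of both partners than from the separate molecules. Switch kinds once more, and the saddle point carries a barrier of 24.7 kcal/mol in free energy above the partners' complex. The potential imitates ωB97M-V with def2-TZVPD.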